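The starting lactone `CC(C)(C)[C@H:5]1[CH:3]=[CH:6][CH2:9][O:4][C:7]1=O` is a six-membered ring as drawn. C5 carries the tert-butyl group and one hydrogen, and it is bonded to the carbonyl carbon C7 on one side and to the alkene carbon C3 on the other. C3 and C6 share the ring double bond, C6 is joined to the methylene carbon C9, and C9 is joined to the ring oxygen O4, which leads back to C7. Two ring bonds are marked for cleavage: C5-C7 breaks and C9-O4 breaks. With them gone, C5-C3 rises to a double bond, C6-C9 rises to a double bond, and C3-C6 drops to a single bond, while C7-O4 rises to a double bond as C7 and O4 leave as carbon dioxide, `O=C=O`. The four carbons that remain form a conjugated diene.

The fork lies in the geometry of the new double bond at C5. On the E-alkene path the reaction reads `CC(C)(C)[C@H:5]1[CH:3]=[CH:6][CH2:9][O:4][C:7]1=O>>CC(C)(C)/[CH:5]=[CH:3]/[CH:6]=[CH2:9].O=[C:7]=[O:4]` and gives `C=C/C=C/C(C)(C)C`. On the Z-alkene path the same bonds change and the diene is `C=C/C=C\C(C)(C)C`. The bond events are identical; only the placement of the tert-butyl group about the nascent alkene distinguishes the two.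

The forecaster reasoned that the diene would be born in its s-cis arrangement, since C3 and C6 are tied into the ring. It reasoned that the tert-butyl group could then point either outward, leading to the E alkene, or inward toward the C9 terminus, leading to the Z alkene. An inward tert-butyl group was expected to press against the hydrogen on the far terminus, and its methyl groups were expected to find no way of rotating out of that region. The outward arrangement was expected to be free of such a contact. The forecaster expected that the E-alkene path would have the lower barrier, and it judged that the gap between the two barriers should be plain to see.

For the convention, energies are given in electronic energy at ωB97M-V/def2-TZVP//B3LYP-D3(BJ)/def2-SVP in the gas phase, unless something else is named, and a barrier is counted from the reactant at its lowest located minimum. On the ordering of the two paths, the blind forecast that the E-alkene path would have the lower barrier holds: the barrier in electronic energy above the reactant at its lowest located minimum at ωB97M-V/def2-TZVP//B3LYP-D3(BJ)/def2-SVP in the gas phase on the Z-alkene path, 55.7 kcal/mol, is higher than that on the E-alkene path, 46.0 kcal/mol. Regarding the size of the separation, the blind forecast of 6.0 kcal/mol for the gap by which the E-alkene path would lie below the other, both barriers taken in electronic energy above the reactant at its lowest located minimum at ωB97M-V/def2-TZVP//B3LYP-D3(BJ)/def2-SVP in the gas phase, came out 3.7 kcal/mol too small.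

Put as a single difference from the common reactant, the barrier in electronic energy above the reactant at its lowest located minimum at ωB97M-V/def2-TZVP//B3LYP-D3(BJ)/def2-SVP in the gas phase of the E-alkene path lies 9.7 kcal/mol below that of the Z-alkene path. In the calculation, the E-alkene path is favoured over the Z-alkene path, of the paths computed. The geometry's own method has its say as well: the barrier in electronic energy above the reactant at its lowest located minimum at B3LYP-D3(BJ)/def2-SVP in the gas phase on the E-alkene path, 40.6 kcal/mol, is lower than that on the Z-alkene path, 49.9 kcal/mol. On the product side, the reaction energy in electronic energy between the separate, relaxed molecules of the two sides at ωB97M-V/def2-TZVP//B3LYP-D3(BJ)/def2-SVP in the gas phase on the E-alkene path, -0.1 kcal/mol, is lower than that on the Z-alkene path, 4.3 kcal/mol.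

What, then, sets the two saddle points apart? For what follows, the bond orders are of Wiberg's kind, in the IAO basis and the charges are IAO charges, at B3LYP-D3(BJ)/def2-SVP. As to position along the path, the transition state is central in both paths. The two breaking bonds can be asked about in each structure. The optimised E-alkene saddle point shows 1.83 Å for C5-C7 and 2.13 Å for C9-O4 at the E-alkene transition state, and C9-O4 is further along than C5-C7 at the E-alkene transition state. Its Z-alkene counterpart shows 1.78 Å for C5-C7 and 2.21 Å for C9-O4 at the Z-alkene transition state, and at the Z-alkene transition state, C9-O4 is further along than C5-C7. With the two structures side by side, C5-C7 at the Z-alkene transition state, 1.78 Å, is shorter than that bond at the E-alkene transition state, 1.83 Å. For the carbon-oxygen bond, C9-O4 at the E-alkene transition state, 2.13 Å, is shorter than that bond at the Z-alkene transition state, 2.21 Å. The charges add this: the two paths are about the same in the charge on C9, the charge on O4 and the charge on C7, all at the transition state. At the carbon that bears the tert-butyl group, the computed structures have a charge of -0.16 e on C5 at the E-alkene transition state and a charge of -0.18 e on C5 at the Z-alkene transition state.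

Which of the two distances goes along with the barrier in this pair?

In this pair the lower barrier in electronic energy above the reactant at its lowest located minimum at ωB97M-V/def2-TZVP//B3LYP-D3(BJ)/def2-SVP in the gas phase goes with the shorter C9-O4 distance at the transition state.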